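The forecaster thought first of the two ends that must meet. I write the drawing down: `CC(C)(C)[N+:2](=[CH2:8])[O-:3].FC(F)C[C:9]#[CH:5]>>CC(C)(C)[N:2]1[CH2:8][CH:5]=[C:9](CC(F)F)[O:3]1`. As drawn, from left to right, this step is a 1,3-dipolar cycloaddition of a nitrone to an alkyne. Partner A is `[CH2:8]=[N+:2]([O-:3])C(C)(C)C`, which bears N2, O3 and C8, and partner B is `[CH:5]#[C:9]CC(F)F`, which bears C5 and C9.

I read partner A. N2 carries the tert-butyl group. N2 is doubly bonded to C8 and singly bonded to O3. N2 bears a positive formal charge and O3 a negative one. Now I read partner B. C5 is the terminal alkyne carbon and carries a hydrogen. C9 carries a methylene group, and that methylene leads to a carbon with two fluorines. Two bonds form: C8-C5 and O3-C9. A ring of five atoms closes, with N2, C8, C5, C9 and O3 in it. C8-N2 drops to a single bond. C5-C9 stands as a double bond in the product.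

I commit to nothing yet. I take the forecaster's reasoning step by step. The forecaster mistook C8, with no substituent, for the more nucleophilic end of the dipole, which in a nitrone is the oxygen. The forecaster reasoned that C5 would be the more electrophilic end of the alkyne. The forecaster assumed that the fluorines would act on C9 only weakly through the methylene. The forecaster expected C8-C5 to be the shorter of the two partial bonds at the transition state. The forecaster reasoned that two pi bonds would give way to two sigma bonds and a ring. The forecaster thought that this change would release much energy. The forecaster concluded that the transition state would be early. The partial bonds should still be long there, and both partners should be only slightly bent. The forecaster reasoned that an alkyne would react somewhat less readily than an alkene. The forecaster inferred a barrier from that and from the choice of functional.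

I turn to the computed path. The path runs in one stage. I take the carbon-carbon bond at the saddle point: the optimised structure has C8-C5 measuring 2.14 Å at the transition state. The forecast of 2.18 Å for C8-C5 is 0.04 Å longer than the calculated value and counts as a hit. Now the oxygen side. The same structure has O3-C9 measuring 2.20 Å. The forecast of 2.32 Å for O3-C9 is 0.12 Å longer than the calculated value and counts as a hit. Where do these two bonds finish? The optimised structures give C8-C5 measuring 1.51 Å at the product end of the path and O3-C9 measuring 1.36 Å.

Lengths are one measure. I want a second one. For that scale, charges are IAO charges and bond orders are Wiberg bond orders in the IAO basis, at B3LYP-D3(BJ)/def2-SVP. At the saddle point I find C8-C5 with a bond order of 0.37 at the transition state and O3-C9 with a bond order of 0.27. Elsewhere among the reacting atoms I find C8-N2 with a bond order of 1.40, C5-C9 with a bond order of 2.49 and N2-O3 with a bond order of 1.23. How far have the new bonds come? C8-C5 has covered 36% of the way to its product bond order, and O3-C9 has covered 26% of the way to its product bond order. On average the two forming bonds stand at 31% of their change in bond order. On the position along the path, the blind forecast that the transition state would be early holds: the transition state is early.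

Energies next. Unless the sentence names something else, read every energy as electronic energy at ωB97X-D/def2-TZVP on geometries from B3LYP-D3(BJ)/def2-SVP in the gas phase and every barrier as measured from the separated molecules. Where do the frontier orbitals stand? Partner A has the HOMO of partner A at -6.0 eV at B3LYP-D3(BJ)/def2-SVP and the LUMO of partner A at -0.6 eV at B3LYP-D3(BJ)/def2-SVP. Partner B has the HOMO of partner B at -7.8 eV at B3LYP-D3(BJ)/def2-SVP and the LUMO of partner B at 0.7 eV at B3LYP-D3(BJ)/def2-SVP. I pair them across. The gap from the HOMO of partner A to the LUMO of partner B at B3LYP-D3(BJ)/def2-SVP, 6.7 eV, is smaller than the gap from the HOMO of partner B to the LUMO of partner A at B3LYP-D3(BJ)/def2-SVP, 7.2 eV. Does charge pass between the partners? Partner A has given up 0.03 e of charge at the transition state, and partner B has taken up 0.03 e of charge at the transition state.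

What does it cost to bring the partners into their saddle-point shapes? The electronic distortion energy of partner A at B3LYP-D3(BJ)/def2-SVP in the gas phase, 12.9 kcal/mol, is larger than that of partner B, 10.8 kcal/mol. Then I split the climb into its parts. The 12.9 kcal/mol of electronic energy to distort partner A, the 10.8 kcal/mol of electronic energy to distort partner B and the electronic interaction energy of -19.6 kcal/mol between them add up to the barrier of 4.1 kcal/mol in electronic energy above the separated molecules at B3LYP-D3(BJ)/def2-SVP in the gas phase.

I put a surrounding medium in. The barrier, counted from the separated molecules, rises by 2.1 kcal/mol on the way from the gas phase into the SMD (solvation model based on density) continuum model of toluene, at B3LYP-D3(BJ)/def2-SVP, in electronic energy. I change the medium. The barrier, counted from the separated molecules, rises by 3.6 kcal/mol on the way from the gas phase into the SMD (solvation model based on density) continuum model of acetonitrile, at B3LYP-D3(BJ)/def2-SVP, in electronic energy.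

One question remains: how high is the barrier across the functionals? On the geometries optimised at B3LYP-D3(BJ)/def2-SVP, the saddle point's and those of the minima on both sides, the barrier in electronic energy above the separated molecules in the gas phase comes to 4.1 kcal/mol at B3LYP-D3(BJ)/def2-SVP, 3.4 kcal/mol at B3LYP-D3(BJ)/6-31G(d), 3.3 kcal/mol at PBE0-D3(BJ)/def2-SVP, 10.6 kcal/mol at ωB97X-D/6-311+G(d,p) and 12.6 kcal/mol at ωB97X-D/def2-TZVP. The blind forecast of 17.5 kcal/mol for the barrier in electronic energy above the separated molecules at ωB97X-D/def2-TZVP//B3LYP-D3(BJ)/def2-SVP in the gas phase lies 4.9 kcal/mol over the calculated value.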